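`C/[N:8]=[N+:7](\C)[N-:5]C(=O)C(F)(F)F.C/[CH:1]=[CH:6]\C>>C[N:8]1[N:7](C)[N:5](C(=O)C(F)(F)F)[C@H:6](C)[C@@H:1]1C`

`COC(=O)[N-:5]/[N+:7](C)=[N:8]/C.C/[CH:1]=[CH:6]\C>>COC(=O)[N:5]1[N:7](C)[N:8](C)[C@H:1](C)[C@@H:6]1C`

The pair shown is made of two reactions of a single class: each time, from left to right as drawn, a 1,3-dipolar cycloaddition of an azimine to an alkene.

The trifluoroacetyl member and the methoxycarbonyl member share the same alkene and the same azimine chain of three nitrogen atoms. The left-hand side of each reaction holds two separate molecules. One is the alkene, whose doubly bonded carbons C1 and C6 each carry one methyl group. The other is the azimine, with a double bond between N8 and N7, a positive formal charge on N7 and a negative formal charge on N5; N8 and N7 each bear a methyl group. The right-hand side of each reaction is a single molecule, a five-membered ring of N5, N7, N8, C1 and C6, with no formal charges. The ring has two bonds that the left-hand side does not have: N8-C1 and N5-C6 form. N8-N7 drops to a single bond, and C1-C6 drops to a single bond. The one group that is changed stands on N5, an atom that gains a bond: the trifluoroacetyl group in the trifluoroacetyl member, the methoxycarbonyl group in the methoxycarbonyl member. On the left-hand side this group is attached to the negatively charged end of the azimine, and on the right-hand side to the ring atom N5. Its carbonyl carbon is bonded directly to N5 on both sides. Beyond that carbon, the trifluoroacetyl member has a trifluoromethyl group and the methoxycarbonyl member has a methoxy group.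

Structures are not part of the comparison: reactants and products are those optimised at B3LYP-D3(BJ)/def2-SVP for both levels; what is compared throughout is the electronic reaction energy in the gas phase; lower means further towards the negative; at 1.0 kcal/mol or less apart, two reaction energies are too close to call; right-hand side less left-hand side, taken between the separate, relaxed molecules of the two sides: that is either member's reaction energy. The reaction energies at B3LYP-D3(BJ)/def2-SVP are -43.4 kcal/mol (the trifluoroacetyl member) and -40.7 kcal/mol (the methoxycarbonyl member); the difference comes to 2.7 kcal/mol, and the lower value belongs to the trifluoroacetyl member. Taken at B3LYP-D3(BJ)/def2-TZVP, the reaction energy is -32.5 kcal/mol in the trifluoroacetyl member's case and -31.6 kcal/mol in the methoxycarbonyl member's, 0.9 kcal/mol from each other: no lower member is named. Run the methoxycarbonyl member's reaction forwards and the trifluoroacetyl member's backwards, on paper: the energy of that exchange is the methoxycarbonyl member's reaction energy less the trifluoroacetyl member's. The step from B3LYP-D3(BJ)/def2-SVP to B3LYP-D3(BJ)/def2-TZVP changes the reaction energy of the trifluoroacetyl member by +10.9 kcal/mol and that of the methoxycarbonyl member by +9.1 kcal/mol: the difference goes from +2.7 kcal/mol to +0.9 kcal/mol, a change of 1.8 kcal/mol. Within the class (300 counted pairs from 222 reactions), a pair's difference changes by a median of 0.6 kcal/mol, against 10.1 kcal/mol for a reaction energy alone, both as sizes; in eight pairs out of ten the change is 1.4 kcal/mol or less; a lower member is named at B3LYP-D3(BJ)/def2-SVP in 235 pairs; at B3LYP-D3(BJ)/def2-TZVP that member stays lower in 212, gives way in 1, and the call is too close in 22; this pair is one of the pairs counted for the class. Looking ahead to the next pair of this class, the difference at B3LYP-D3(BJ)/def2-SVP serves as the estimate at B3LYP-D3(BJ)/def2-TZVP, to within 1.4 kcal/mol eight times out of ten; of the 235 ranked pairs the ranking survives in 212; single reaction energies are shifted at least twice as much, 10.1 kcal/mol against 0.6 kcal/mol in the median; the 1.4 kcal/mol reflects how the differences scatter, not how accurate either level is. Carried over unchanged, this pair's difference would be off by 1.8 kcal/mol, outside the 1.4 kcal/mol allowed; the ranking that can be given at B3LYP-D3(BJ)/def2-SVP, with the trifluoroacetyl member lower, is too close to call at B3LYP-D3(BJ)/def2-TZVP.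

How often such an estimate holds was counted on some computed cases of the class; for further cases it may hold less often.

With the geometries unchanged, a better level, ωB97M-V/def2-TZVP, gives reaction energies of -43.9 kcal/mol for the trifluoroacetyl member and -43.3 kcal/mol for the methoxycarbonyl member.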